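Start with the groups around the reacting atoms in `c1ccc([N+:8](=[CH2:4])[O-:3])cc1.Clc1cccc([C:5]#[CH:6])c1>>Clc1cccc([C:5]2=[CH:6][CH2:4][N:8](c3ccccc3)[O:3]2)c1`. C5 carries the chlorophenyl ring and C6 a hydrogen. C4 is a methylene end bonded to N8, and N8 carries the phenyl ring and O3. As drawn, from left to right, this step is a 1,3-dipolar cycloaddition of a nitrone to an alkyne. Two bonds form, C4-C6 and O3-C5, while C4-N8 drops to a single bond and C5-C6 drops from a triple to a double bond. The product holds a five-membered ring of C4, C6, C5, O3 and N8.

What would you expect from these structures alone? The forecaster reasoned that the phenyl ring on nitrogen would stabilise the nitrone and raise the barrier. It judged the aryl alkyne to be modestly activated, with a mild pull from the chlorine. It also expected the triple bond to react more slowly than a comparable alkene, since it would have to bend. For the overall energy, the forecaster reasoned that two new single bonds would replace two pi bonds. It expected the lost conjugation of the nitrogen phenyl and the weak nitrogen-oxygen bond to reduce the gain. The step should still be clearly exothermic, it concluded.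

So how high is the barrier? First fix the convention: unless something else is named, barriers are counted from the separated molecules and given in electronic energy, in the gas phase, at ωB97M-V/def2-TZVP//B3LYP-D3(BJ)/def2-SVP. The calculation gives a barrier of 9.0 kcal/mol in electronic energy above the separated molecules at ωB97M-V/def2-TZVP//B3LYP-D3(BJ)/def2-SVP in the gas phase. The blind forecast of 22.0 kcal/mol for the barrier in electronic energy above the separated molecules at ωB97M-V/def2-TZVP//B3LYP-D3(BJ)/def2-SVP in the gas phase was 13.0 kcal/mol too high.

Now walk through the kinds of energy. Next in line stands a barrier of 9.8 kcal/mol in electronic energy with zero-point energy above the separated molecules at ωB97M-V/def2-TZVP//B3LYP-D3(BJ)/def2-SVP in the gas phase. Enthalpy brings a barrier of 9.6 kcal/mol in enthalpy above the separated molecules at ωB97M-V/def2-TZVP//B3LYP-D3(BJ)/def2-SVP in the gas phase.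

What about free energy? The free energy of activation is the difference in Gibbs free energy between the saddle point and its starting state, the quantity that enters a rate constant. The harmonic treatment yields a barrier of 21.8 kcal/mol in free energy (harmonic, 1 atm) above the separated molecules at ωB97M-V/def2-TZVP//B3LYP-D3(BJ)/def2-SVP in the gas phase. Treat the low modes the other way and you have a barrier of 23.6 kcal/mol in free energy (low modes after Grimme, 1 atm) above the separated molecules at ωB97M-V/def2-TZVP//B3LYP-D3(BJ)/def2-SVP in the gas phase. A different standard state gives a barrier of 19.9 kcal/mol in free energy (harmonic, 1 M) above the separated molecules at ωB97M-V/def2-TZVP//B3LYP-D3(BJ)/def2-SVP in the gas phase. Combine that standard state with the Grimme treatment and you reach a barrier of 21.7 kcal/mol in free energy (low modes after Grimme, 1 M) above the separated molecules at ωB97M-V/def2-TZVP//B3LYP-D3(BJ)/def2-SVP in the gas phase.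

Where does the count start? The reactant end of the path is a minimum of its own, the complex of the two partners. From there you get a barrier of 17.0 kcal/mol in electronic energy above the complex of the two partners at ωB97M-V/def2-TZVP//B3LYP-D3(BJ)/def2-SVP in the gas phase. Counted from the complex of the two partners the barrier in electronic energy at B3LYP-D3(BJ)/def2-SVP in the gas phase is 10.8 kcal/mol higher than counted from the separated molecules. The depth of the complex is no sharp number here: in a double-zeta basis close partners borrow each other's basis functions, and that lowers both the complex and the transition state by a few kcal/mol against the separated molecules.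

Where does the step lead? The two sides show a reaction energy that comes to -54.5 kcal/mol in electronic energy between the separate, relaxed molecules of the two sides at ωB97M-V/def2-TZVP//B3LYP-D3(BJ)/def2-SVP in the gas phase. The blind forecast of -35.0 kcal/mol for the reaction energy in electronic energy between the separate, relaxed molecules of the two sides at ωB97M-V/def2-TZVP//B3LYP-D3(BJ)/def2-SVP in the gas phase was 19.5 kcal/mol too high. The path has a reaction energy that comes to -47.0 kcal/mol in electronic energy between the minima at the two ends of the path at ωB97M-V/def2-TZVP//B3LYP-D3(BJ)/def2-SVP in the gas phase. The geometry level has a reaction energy that comes to -44.9 kcal/mol in electronic energy between the minima at the two ends of the path at B3LYP-D3(BJ)/def2-SVP in the gas phase.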